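I start from the drawing: `F/[CH:9]=[CH:7]/[CH:8]=[CH2:5].c1cc(C[CH:4]=[O:2])ccn1>>F[C@@H:9]1[CH:7]=[CH:8][CH2:5][C@H:4](Cc2ccncc2)[O:2]1`. Fluorine sits on C9, at one end of the four-carbon chain. C5, at the other end, is a bare methylene end. C4 is the aldehyde carbon, double-bonded to O2, and it carries a methylene link to a pyridine ring. That ring stays outside the reacting atoms.

Now the bonds. C5-C4 forms. C9-O2 forms. The product has a six-membered ring, closed through O2, with C9 and C4 on either side of that oxygen. C4-O2 drops to a single bond. C7-C9 drops to a single bond. C5-C8 drops to a single bond too. C8-C7 rises to a double bond.

As drawn, from left to right, this step is a hetero-Diels-Alder reaction of a diene with a heterodienophile.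

The calculation has an endo saddle point for this step, with the reacting atoms in a ring of six atoms. The saddle point and the minima on both sides were optimised at B3LYP-D3(BJ)/def2-SVP. Every other level here is a single point on those structures. I have two questions. How high is the barrier at each level? How far does each number stand from the one at the level of the optimisation?

The setting, unless another is named: electronic energy, B3LYP-D3(BJ)/def2-SVP, the gas phase, with a barrier measured from the separated molecules.

I begin where the structures were found: the saddle point lies at a 13.7 kcal/mol barrier above the separated molecules, in electronic energy at B3LYP-D3(BJ)/def2-SVP in the gas phase. Now the single points. I keep the basis set of the optimisation, and the calculation gives a 24.5 kcal/mol barrier above the separated molecules, in electronic energy at B3LYP/def2-SVP//B3LYP-D3(BJ)/def2-SVP in the gas phase. I turn to the other basis set, with two functionals in turn. One result is a 19.8 kcal/mol barrier above the separated molecules, in electronic energy at M06-2X/def2-TZVP//B3LYP-D3(BJ)/def2-SVP in the gas phase. The next is a 19.8 kcal/mol barrier above the separated molecules, in electronic energy at ωB97M-V/def2-TZVP//B3LYP-D3(BJ)/def2-SVP in the gas phase.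

What about the far end of the path? The level of the optimisation assigns the step a -35.9 kcal/mol reaction energy between the separate, relaxed molecules of the two sides, in electronic energy at B3LYP-D3(BJ)/def2-SVP in the gas phase. The single point on the same basis set yields a -28.5 kcal/mol reaction energy between the separate, relaxed molecules of the two sides, in electronic energy at B3LYP/def2-SVP//B3LYP-D3(BJ)/def2-SVP in the gas phase. On the other basis set, I note a -35.9 kcal/mol reaction energy between the separate, relaxed molecules of the two sides, in electronic energy at M06-2X/def2-TZVP//B3LYP-D3(BJ)/def2-SVP in the gas phase. The remaining entry is a -36.1 kcal/mol reaction energy between the separate, relaxed molecules of the two sides, in electronic energy at ωB97M-V/def2-TZVP//B3LYP-D3(BJ)/def2-SVP in the gas phase.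

That leaves the second question, and I take the levels in the same order. I begin with the level that keeps the basis set: in electronic energy in the gas phase, the change from B3LYP-D3(BJ)/def2-SVP to B3LYP/def2-SVP//B3LYP-D3(BJ)/def2-SVP raises the barrier, counted from the separated molecules, by 10.8 kcal/mol. Then I go to the next name: in electronic energy in the gas phase, the change from B3LYP-D3(BJ)/def2-SVP to M06-2X/def2-TZVP//B3LYP-D3(BJ)/def2-SVP raises the barrier, counted from the separated molecules, by 6.1 kcal/mol. I finish with the remaining name: in electronic energy in the gas phase, the change from B3LYP-D3(BJ)/def2-SVP to ωB97M-V/def2-TZVP//B3LYP-D3(BJ)/def2-SVP raises the barrier, counted from the separated molecules, by 6.1 kcal/mol.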